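Note to self on this step. The forecaster could see the structures, the bonds that change, the level and the medium, and it could see none of the calculation's numbers.

As drawn: `Cl[C:7](=[CH2:1])[CH:3]=[O:2].CC(C)O[CH:5]=[C:8](C)C>>CC(C)O[C@@H:5]1[O:2][CH:3]=[C:7](Cl)[CH2:1][C:8]1(C)C`. As drawn, from left to right, this step is a hetero-Diels-Alder reaction of a heterodiene with an alkene. Partner A is `[CH2:1]=[C:7](Cl)[CH:3]=[O:2]`, which bears C1, O2, C3 and C7, and partner B is `C[C:8](C)=[CH:5]OC(C)C`, which bears C5 and C8.

Reading the drawing: C1 is the methylene end of partner A and is joined to C7. C7 carries the chlorine and is joined to C3, the aldehyde carbon, which is double-bonded to O2. In partner B, C5 carries the isopropoxy group and is double-bonded to C8, which carries two methyl groups. Two bonds form, C1-C8 and O2-C5, and they close a six-membered ring in the product. C7-C3 rises to a double bond, while C1-C7, C3-O2 and C8-C5 each drop to a single bond.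

From the structures one would expect the isopropoxy group on C5 to raise the filled orbital of partner B and to put its largest coefficient on C8. The chlorine on C7 and the carbonyl should likewise lower the empty orbital of partner A and put its largest coefficient on C1. The forecaster reasoned that these two large coefficients would meet in C1-C8, so that bond should be considerably more advanced at the saddle point than O2-C5. The two methyl groups on C8 should stretch the forming C1-C8 somewhat. O2-C5 was thought to stay much longer than C1-C8. The forecaster judged the partners well matched and the step strongly exothermic, so the transition state should sit early. It reasoned that the activating chlorine and alkoxy groups would be offset by the two methyl groups on C8, and that the barrier would come from that balance.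

Now the calculation. The computed saddle point has a single imaginary frequency of 461i cm-1. C1-C8 makes up 92% of the stretching of the two forming bonds in the imaginary mode, and O2-C5 makes up 8% of the stretching of the two forming bonds in the imaginary mode.

Start with the carbon-carbon contact: the optimised structure has a C1-C8 distance of 1.98 Å at the transition state. The forecast of 2.12 Å for C1-C8 came out 0.14 Å too long, which counts as a hit. The carbon-oxygen contact comes next, with an O2-C5 distance of 2.46 Å. The forecast of 2.70 Å for O2-C5 came out 0.24 Å too long. The path ends with a C1-C8 distance of 1.55 Å at the product end of the path and an O2-C5 distance of 1.43 Å.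

How far have the bonds come? The bond orders are of Wiberg's kind, in the IAO basis, at B3LYP-D3(BJ)/def2-SVP. The saddle point carries a bond order of 0.50 for C1-C8 at the transition state and a bond order of 0.16 for O2-C5. Along the chain of partner A it has a bond order of 1.32 for C7-C3 and a bond order of 1.34 for C1-C7, with a bond order of 1.55 for C3-O2 at the oxygen end. In partner B it has a bond order of 1.32 for C8-C5. C1-C8 has covered 52% of the way to its product bond order, and O2-C5 has covered 17% of the way to its product bond order. The two forming bonds have made 34% of their change in bond order on average. The blind forecast that the transition state would be early holds: the saddle point is early. Along the path the bonds change in one stage, and along the path C1-C8 changes before O2-C5.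

On the frontier orbitals, the gap from the HOMO of partner A to the LUMO of partner B at B3LYP-D3(BJ)/def2-SVP, 8.6 eV, is larger than the gap from the HOMO of partner B to the LUMO of partner A at B3LYP-D3(BJ)/def2-SVP, 3.3 eV.

Now the energies. Unless something else is named, an energy here is an enthalpy at ωB97X-D/def2-SVP on geometries from B3LYP-D3(BJ)/def2-SVP in the gas phase and a barrier is counted from the separated molecules. This step's numbers are for its exo transition state. The electronic distortion energy of partner A at B3LYP-D3(BJ)/def2-SVP in the gas phase, 17.3 kcal/mol, is larger than that of partner B, 14.3 kcal/mol. Against that stands an electronic interaction energy of -24.5 kcal/mol between the two distorted partners at the transition state at B3LYP-D3(BJ)/def2-SVP in the gas phase. For the step as a whole the calculation gives a -38.0 kcal/mol reaction energy in enthalpy between the separate, relaxed molecules of the two sides at ωB97X-D/def2-SVP//B3LYP-D3(BJ)/def2-SVP in the gas phase. On the way to the saddle point there is a 7.0 kcal/mol barrier in electronic energy above the separated molecules at B3LYP-D3(BJ)/def2-SVP in the gas phase. Next comes a 12.2 kcal/mol barrier in enthalpy above the separated molecules at ωB97X-D/def2-SVP//B3LYP-D3(BJ)/def2-SVP in the gas phase. The blind forecast of 14.0 kcal/mol for the barrier in enthalpy above the separated molecules at ωB97X-D/def2-SVP//B3LYP-D3(BJ)/def2-SVP in the gas phase came out 1.8 kcal/mol too high, which counts as a hit.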